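`Fc1cc(F)cc([C:7]([CH:3]=[C:5]=[O:4])=[O:9])c1.CO[C:6]#[CH:1]>>CO[c:6]1[o:9][c:7](-c2cc(F)cc(F)c2)[cH:3][c:5](=[O:4])[cH:1]1`

`Fc1cc(F)cc([C:7]([CH:3]=[C:5]=[O:4])=[O:9])c1.C[C:6]#[CH:1]>>C[c:6]1[o:9][c:7](-c2cc(F)cc(F)c2)[cH:3][c:5](=[O:4])[cH:1]1`

The pair shown is made of two reactions of a single class: each time, from left to right as drawn, a [4+2] cycloaddition of an alpha-oxoketene with an alkyne to a 4H-pyran-4-one.

The methoxy member and the methyl member share one left-hand molecule, the alpha-oxoketene. In it, C7 carries the difluorophenyl ring, is double-bonded to O9 and is single-bonded to C3; C3 is double-bonded to C5, and C5 is double-bonded to O4. Beside it stands a terminal alkyne, with C6 triple-bonded to C1 and a hydrogen on C1. Each right-hand side is one molecule built on a six-membered ring. Its ring atoms run O9, C7, C3, C5, C1, C6, with O4 on C5 outside the ring. The right-hand side has two bonds that the left-hand side has not: O9-C6 and C5-C1. No pair of atoms bonded on the left-hand side comes apart on the right-hand side. Between atoms bonded on both sides, O9-C7 drops to a single bond, C7-C3 rises to a double bond, C3-C5 drops to a single bond, and C6-C1 is triple on the left-hand side and double on the right-hand side. The one group changed is the substituent on C6: a methoxy group, attached through its oxygen, in the methoxy member, and a methyl group, attached through its carbon, in the methyl member. On the left-hand side it sits on the alkyne carbon C6. On the right-hand side it sits on the same atom, a ring carbon bonded to O9 and C1, so on both sides it stands directly on an atom whose bonds change.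

A difference of 1.0 kcal/mol or less is too close to call; above that, the lower reaction energy is the more negative or less positive one; what is compared throughout is the reaction energy at B3LYP-D3(BJ)/def2-SVP in the gas phase; one definition serves both members: right-hand side less left-hand side, taken between the separate, relaxed molecules of the two sides; neither kind of energy has structures of its own: structures and harmonic frequencies are those of B3LYP-D3(BJ)/def2-SVP; free energy is meant at 298.15 K, with each molecule as an ideal gas at 1 atm; two molecules end as one in both reactions: translation and rotation are given up for vibration, a loss of entropy that the free energy counts and the electronic energy does not. For the reaction energy in electronic energy the calculation returns -75.9 kcal/mol for the methoxy member and -63.7 kcal/mol for the methyl member; the methoxy member's reaction energy is the lower of the two, by 12.2 kcal/mol. Taken in free energy, the reaction energy is -56.1 kcal/mol in the methoxy member's case and -45.5 kcal/mol in the methyl member's, so that the methoxy member lies 10.6 kcal/mol lower. The difference, the methyl member's reaction energy less the methoxy member's, is itself a reaction energy: that of a formal exchange, the methyl member's reaction run forwards and the methoxy member's run backwards. The step from electronic energy to free energy changes the reaction energy of the methoxy member by +19.8 kcal/mol and that of the methyl member by +18.2 kcal/mol: the difference goes from +12.2 kcal/mol to +10.6 kcal/mol, a change of 1.6 kcal/mol. From 231 reactions of this class 335 pairs were formed and counted: signs aside, the median is 18.8 kcal/mol for a reaction energy's shift and 0.5 kcal/mol for a difference's change, and 1.1 kcal/mol bounds the change in eight pairs out of ten; of 218 pairs with a lower member in electronic energy, that member is still the lower in free energy in 202, the other one in none, and the call is too close in 16; this pair is one of the pairs counted for the class. Given a further pair from this class, no correction is applied: the difference in electronic energy is taken over in free energy, and eight times out of ten that misses by 1.1 kcal/mol or less; the lower member stays the lower in 202 of 218 pairs that can be ranked; single reaction energies are shifted at least twice as much, 18.8 kcal/mol against 0.5 kcal/mol in the median; what is measured is the change of the kind of energy, not the error of the harmonic treatment. The rule, applied to this pair, misses by 1.6 kcal/mol, outside the 1.1 kcal/mol allowed; the methoxy member stays the lower member, in electronic energy and in free energy.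

How often such an estimate holds was counted on some computed cases of the class; for further cases it may hold less often.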